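The bonds at stake in `O=[C:9]1[CH:7]=[C:8](O)[CH2:2]1>>O=[C:9]=[CH:7][C:8](O)=[CH2:2]` are C2-C9, C2-C8, C8-C7 and C9-C7. Steps of two public data sets, computed anew, with the same pattern of forming, breaking and order-changing bonds between the same elements make up its class.

The reactant is a cyclobutenone, a neutral four-membered carbocycle with C9, C7, C8 and C2 in that sequence around the ring. C9 is the carbonyl carbon: it bears a doubly bonded oxygen outside the ring and is joined by single bonds to C7 and C2. C7 bears one hydrogen, and its double bond runs to C8. C8 carries the hydroxy group and is joined by a single bond to C2. C2 is a methylene carbon with two hydrogens, and it links C8 back to C9. Neither oxygen is among the reacting atoms: the four bonds named all join carbon to carbon.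

The single bond C2-C9 breaks, and the ring opens. C2-C8 rises to a double bond. C8-C7 drops to a single bond. C9-C7 rises to a double bond. At the saddle point the reacting atoms make up a ring of four atoms. The product is an open chain of the same four carbons. New in it are a ketene unit, in which C9 is doubly bonded to both C7 and its oxygen, and a terminal methylene group doubly bonded to C8, which keeps the hydroxy group.

The geometries come from B3LYP-D3(BJ)/def2-SVP; the barriers, electronic energies in the gas phase, count from the minimum at the reactant end of the path. 24.0 kcal/mol at M06-2X/def2-TZVP, 24.2 kcal/mol at ωB97M-V/def2-TZVP: this step's barrier moves by +0.2 kcal/mol between the two. Eight of ten of the 40 steps of its class computed alike show a move between 0.0 kcal/mol and +1.0 kcal/mol, with a median of +0.7 kcal/mol: this step lies inside that span. The barrier at M06-2X/def2-TZVP with the class's median added came within 0.7 kcal/mol of the barrier at ωB97M-V/def2-TZVP in eight of ten or more of these steps: allow for as much on a next step of the class. For this step the sum is 24.7 kcal/mol and the barrier at ωB97M-V/def2-TZVP 24.2 kcal/mol: 0.5 kcal/mol apart, within the allowance; with nothing added the two barriers lie 0.2 kcal/mol apart; this step is one of the 40 steps counted.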